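How high is the barrier of the step below, and which numbers can be quoted for one and the same saddle point?

In the step `N#C[C:4]1=[CH:7][CH:8]=[CH:5]C1.C[C:9]#[C:6]C#N>>C[C:9]1=[C:6](C#N)[C@@:4]2(C#N)C[C@@H:5]1[CH:8]=[CH:7]2`, a cyano group sits on C4 of the five-membered ring, and C5 carries one hydrogen and is bonded to the ring methylene carbon, which also joins C4. On the alkyne, C6 bears a cyano group and C9 a methyl group. Two bonds form, C4-C6 and C5-C9, while C7-C8 rises to a double bond, C6-C9 drops from a triple to a double bond, and C4-C7 and C8-C5 drop to single bonds. As drawn, from left to right, this step is a Diels-Alder reaction with an alkyne as the dienophile.

The forecaster reasoned that the cyano group on C6 would make the alkyne electron-poor and lower the barrier. The forecaster thought that the methyl group on C9 would slightly counteract this activation. The forecaster argued that the cyano group on C4 would reduce the nucleophilicity of the diene. The forecaster judged the two cyano-bearing partners to be a mismatched pair. The ring should lock the diene s-cis and keep the barrier from being high. The cyano groups on C4 and C6 were expected to end up adjacent and to add to the barrier. The forecaster reasoned that trading two pi bonds for two sigma bonds would make the reaction strongly exothermic. The forecaster expected the bicyclic skeleton to trim that somewhat.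

What follows is electronic energy at ωB97M-V/def2-TZVP on geometries from B3LYP-D3(BJ)/def2-SVP in the gas phase, with each barrier counted from the separated molecules, wherever nothing else is named. The calculation gives a barrier that comes to 22.7 kcal/mol in electronic energy above the separated molecules at ωB97M-V/def2-TZVP//B3LYP-D3(BJ)/def2-SVP in the gas phase. The blind forecast of 22.0 kcal/mol for the barrier in electronic energy above the separated molecules at ωB97M-V/def2-TZVP//B3LYP-D3(BJ)/def2-SVP in the gas phase lies 0.7 kcal/mol under the calculated value and counts as a hit.

The kind of energy is the first thing to vary. Zero-point energy brings a barrier that comes to 24.0 kcal/mol in electronic energy with zero-point energy above the separated molecules at ωB97M-V/def2-TZVP//B3LYP-D3(BJ)/def2-SVP in the gas phase. Enthalpy comes next, with a barrier that comes to 23.5 kcal/mol in enthalpy above the separated molecules at ωB97M-V/def2-TZVP//B3LYP-D3(BJ)/def2-SVP in the gas phase. The step to free energy yields a barrier that comes to 35.8 kcal/mol in free energy (harmonic, 1 atm) above the separated molecules at ωB97M-V/def2-TZVP//B3LYP-D3(BJ)/def2-SVP in the gas phase.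

The treatment of low modes after Grimme gives each vibration an entropy between that of a harmonic oscillator and that of a free rotor, closer to the rotor the softer the vibration, while zero-point energy and enthalpy stay harmonic. That treatment yields a barrier that comes to 36.3 kcal/mol in free energy (low modes after Grimme, 1 atm) above the separated molecules at ωB97M-V/def2-TZVP//B3LYP-D3(BJ)/def2-SVP in the gas phase. With the other standard state, the harmonic treatment shows a barrier that comes to 33.9 kcal/mol in free energy (harmonic, 1 M) above the separated molecules at ωB97M-V/def2-TZVP//B3LYP-D3(BJ)/def2-SVP in the gas phase. The low-mode treatment in that standard state shows a barrier that comes to 34.4 kcal/mol in free energy (low modes after Grimme, 1 M) above the separated molecules at ωB97M-V/def2-TZVP//B3LYP-D3(BJ)/def2-SVP in the gas phase.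

The starting point of the count is the second thing to vary. The complex of the two partners offers another zero, and it gives a barrier that comes to 29.1 kcal/mol in electronic energy above the complex of the two partners at ωB97M-V/def2-TZVP//B3LYP-D3(BJ)/def2-SVP in the gas phase. Free energy on the same zero gives a barrier that comes to 32.6 kcal/mol in free energy (harmonic, 1 atm) above the complex of the two partners at ωB97M-V/def2-TZVP//B3LYP-D3(BJ)/def2-SVP in the gas phase.

How far apart do the two zeros lie? Counted from the complex of the two partners the barrier in electronic energy at B3LYP-D3(BJ)/def2-SVP in the gas phase is 8.2 kcal/mol higher than counted from the separated molecules. One caution: in a basis of this size each partner borrows the other's basis functions once the two are close, which lowers the complex and the transition state by a few kcal/mol against the separated molecules (basis-set superposition).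

Where does the step lead? The path has a reaction energy that comes to -26.0 kcal/mol in electronic energy between the minima at the two ends of the path at ωB97M-V/def2-TZVP//B3LYP-D3(BJ)/def2-SVP in the gas phase. The same path shows a reaction energy that comes to -19.6 kcal/mol in electronic energy between the minima at the two ends of the path at B3LYP-D3(BJ)/def2-SVP in the gas phase. The step has a reaction energy that comes to -32.3 kcal/mol in electronic energy between the separate, relaxed molecules of the two sides at ωB97M-V/def2-TZVP//B3LYP-D3(BJ)/def2-SVP in the gas phase. The blind forecast of -36.0 kcal/mol for the reaction energy in electronic energy between the separate, relaxed molecules of the two sides at ωB97M-V/def2-TZVP//B3LYP-D3(BJ)/def2-SVP in the gas phase lies 3.7 kcal/mol under the calculated value.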